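`O=[c:3]1[o:4][n:9][c:8](-[c:1]2ccc(C(F)(F)F)o2)[o:2]1>>O=[C:3]=[O:4].FC(F)(F)c1cc[c:1]([N:9]=[C:8]=[O:2])o1`

`CC(C)(C)Oc1cc[c:1](-[c:8]2[n:9][o:4][c:3](=O)[o:2]2)o1>>CC(C)(C)Oc1cc[c:1]([N:9]=[C:8]=[O:2])o1.O=[C:3]=[O:4]`

The two reactions shown share their class: either one, taken from left to right as drawn, is a loss of carbon dioxide from a dioxazolone to an isocyanate (the Lossen type).

Common to both reactions is the reacting core. On the left-hand side of each stands a single molecule with a five-membered dioxazolone ring made of C3, O4, N9, C8 and O2, with a carbonyl oxygen on C3; through C8 this ring is attached to C1 of a furan ring. On the right-hand side of the trifluoromethyl member, as of the tert-butoxy member, stand two molecules: carbon dioxide, made up of C3, O4 and the carbonyl oxygen, and an isocyanate, in which C1 of the furan ring carries N9, and N9, C8 and O2 form the chain of the isocyanate group. One new bond is present on the right: C1-N9 forms. Three bonds are gone: C1-C8, N9-O4 and C3-O2. C8-O2 rises to a double bond, and so does O4-C3.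

The one group that is changed is the substituent on the furan ring: a trifluoromethyl group in the trifluoromethyl member, a tert-butoxy group in the tert-butoxy member. On both sides it stands on the unlabelled furan carbon that is bonded to the furan oxygen, with that oxygen between this carbon and C1. The group therefore stands neither on an atom whose bonds change nor next to one, but further off.

Lower means more negative or less positive, and a lower member is named only where the two differ by more than 1.0 kcal/mol; at neither level is a structure relaxed again: reactants and products stand as optimised at B3LYP-D3(BJ)/def2-SVP; one definition serves both members: right-hand side less left-hand side, taken between the separate, relaxed molecules of the two sides; the reaction energies compared are electronic ones, for the gas phase.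

The trifluoromethyl member's reaction energy at B3LYP/def2-SVP amounts to -48.5 kcal/mol, the tert-butoxy member's to -43.6 kcal/mol: the trifluoromethyl member is lower in reaction energy by 4.9 kcal/mol.

At B3LYP-D3(BJ)/def2-SVP the reaction energy of the trifluoromethyl member is -45.2 kcal/mol and that of the tert-butoxy member -40.4 kcal/mol: the trifluoromethyl member is lower in reaction energy by 4.8 kcal/mol.

The difference, the tert-butoxy member's reaction energy less the trifluoromethyl member's, is itself a reaction energy: that of a formal exchange, the tert-butoxy member's reaction run forwards and the trifluoromethyl member's run backwards.

From B3LYP/def2-SVP to B3LYP-D3(BJ)/def2-SVP, +3.3 kcal/mol is the shift of the trifluoromethyl member's reaction energy and +3.2 kcal/mol that of the tert-butoxy member's; the difference reads +4.9 kcal/mol at B3LYP/def2-SVP and +4.8 kcal/mol at B3LYP-D3(BJ)/def2-SVP and so changes by 0.1 kcal/mol.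

The count for this class covers 269 pairs built from 190 reactions: the median sizes are 3.5 kcal/mol for the shift of a reaction energy and 0.1 kcal/mol for the change of a difference; in eight pairs out of ten the change stays at 0.3 kcal/mol or less; a lower member is named at B3LYP/def2-SVP in 106 pairs; at B3LYP-D3(BJ)/def2-SVP that member stays lower in 96, gives way in none, and the call is too close in 10; this pair is part of that count.

If a further pair from the class is to be judged, take the difference as it stands at B3LYP/def2-SVP and use that value at B3LYP-D3(BJ)/def2-SVP: eight pairs out of ten stay within 0.3 kcal/mol; of the 106 ranked pairs the ranking survives in 96; one reaction energy alone shifts by 3.5 kcal/mol in the median, at least double the 0.1 kcal/mol of a difference; the accuracy of either level is not what these counts test.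

This pair: a change of 0.1 kcal/mol in the difference, within the 0.3 kcal/mol that covers eight pairs in ten; at B3LYP/def2-SVP as at B3LYP-D3(BJ)/def2-SVP, the lower reaction energy belongs to the trifluoromethyl member.

How often such an estimate holds was counted on some computed cases of the class; for further cases it may hold less often.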